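`CC(C)(C)[C:7]([CH:1]=[CH2:8])=[CH2:3].N#C[C:6]#[CH:2]>>CC(C)(C)[C:7]1=[CH:1][CH2:8][C:6](C#N)=[CH:2][CH2:3]1`

`C[Si](C)(C)[C:7]([CH:1]=[CH2:8])=[CH2:3].N#C[C:6]#[CH:2]>>C[Si](C)(C)[C:7]1=[CH:1][CH2:8][C:6](C#N)=[CH:2][CH2:3]1`

The two reactions drawn here belong to one class: read from left to right, each is a Diels-Alder reaction with an alkyne as the dienophile.

One group is swapped between these two drawings: the tert-butyl member has a tert-butyl group on C7, and the trimethylsilyl member has a trimethylsilyl group on that same carbon, attached through silicon. The rest of the drawings is identical. Each diene is a chain of four carbons, C3, C7, C1 and C8, with double bonds C7-C3 and C8-C1. The partner in both reactions is cyanoacetylene, with a triple bond C6-C2, the cyano group on C6 and a hydrogen on C2.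

In both members, the diene ends bond to the alkyne carbons: C8-C6 forms and C3-C2 forms, closing a ring of six atoms. No pair of bonded atoms comes apart. C7-C3 drops to a single bond, C8-C1 drops to a single bond, C1-C7 rises to a double bond, and the triple bond C6-C2 becomes a double bond.

The swapped group sits on an inner diene carbon. C7 picks up no new partner and stands next to C3, one end of the new bond C3-C2.

Each product is a cyclohexadiene with ring double bonds C1-C7 and C6-C2 and methylene carbons at C3 and C8. Its cyano group and swapped group stand on ring atoms three bonds apart in either direction.

Both levels use one set of geometries, optimised at B3LYP-D3(BJ)/def2-SVP; all barriers here are electronic energies in the gas phase; the two barriers have the same kind of zero: the separated molecules; which barrier is the lower is said only for gaps over 1.0 kcal/mol.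

For the tert-butyl member the barrier at B3LYP-D3(BJ)/def2-SVP is 10.3 kcal/mol, for the trimethylsilyl member it is 11.5 kcal/mol; the gap is 1.2 kcal/mol, and the lower barrier is the tert-butyl member's.

At B3LYP-D3(BJ)/def2-TZVP one finds a barrier of 12.8 kcal/mol for the tert-butyl member and of 13.7 kcal/mol for the trimethylsilyl member, a gap of 0.9 kcal/mol: too close to call.

The barriers move by +2.5 kcal/mol for the tert-butyl member and by +2.2 kcal/mol for the trimethylsilyl member between B3LYP-D3(BJ)/def2-SVP and B3LYP-D3(BJ)/def2-TZVP; taken as the trimethylsilyl member's barrier less the tert-butyl member's, the gap is +1.2 kcal/mol at B3LYP-D3(BJ)/def2-SVP and +0.9 kcal/mol at B3LYP-D3(BJ)/def2-TZVP, a move of 0.3 kcal/mol.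

Taking the counted pairs of the class together, 97 pairs of 133 reactions, a barrier's move has a median size of 2.6 kcal/mol, a gap's move one of 0.2 kcal/mol, and eight of ten gaps move by no more than 0.5 kcal/mol; among the 62 pairs with a called gap at B3LYP-D3(BJ)/def2-SVP the order is the same at B3LYP-D3(BJ)/def2-TZVP for 56, the other way round for none and too close to call for 6; the count takes in this pair too.

When a further pair of the class is taken up, the gap at B3LYP-D3(BJ)/def2-TZVP is usually found within 0.5 kcal/mol of the gap at B3LYP-D3(BJ)/def2-SVP; a barrier by itself moves by 2.6 kcal/mol in the median, at least twice as far as a gap (0.2 kcal/mol); the 0.5 kcal/mol comes from the spread of the gaps' moves and says nothing of the error of either level.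

This pair's gap moves by 0.3 kcal/mol, within the allowance of 0.5 kcal/mol; the pair's order, called at B3LYP-D3(BJ)/def2-SVP, comes too close to call at B3LYP-D3(BJ)/def2-TZVP.

How often such an estimate holds was counted on some computed cases of the class; for further cases it may hold less often.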